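Here is the cyanomethyl member as drawn: `C/[N+:4]([CH2-:6])=[CH:1]\[C:2](C)=O.N#CC[CH:7]=[CH2:3]>>C[N:4]1[CH2:6][C@H:7](CC#N)[CH2:3][C@@H:1]1[C:2](C)=O`. The dipole `[CH2-:6]/[N+:4](C)=[CH:1]/[C:2](C)=O` carries an acetyl group on C1 and a methyl group on N4, and C6 is a bare methylene end, drawn with the negative charge while N4 has the positive one. The alkene `[CH2:3]=[CH:7]CC#N` has its terminal methylene at C3 and its substituted carbon at C7. C1-C3 and C6-C7 are the two new bonds, and C3-C7 and C1-N4 each drop to a single bond. The product `CC(=O)[C@H]1C[C@@H](CC#N)CN1C` is a five-membered ring holding one nitrogen.

The methyl member is the same reaction with the alkene `[CH2:3]=[CH:7]C`. The one change is the group on C7, an atom that gains a bond. In the cyanomethyl group, a methylene stands between C7 and the cyano group.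

The forecaster reasoned that the cyano group would pull electron density through that methylene and make C7 a little more electrophilic. The forecaster thought that this would help the nucleophilic end C6. A methyl group would do the opposite by donating weakly. The forecaster expected the cyanomethyl member to have the lower barrier. It judged that a remote effect through a methylene would be weak, and that this would limit the gap.

The level is ωB97M-V/def2-TZVP//B3LYP-D3(BJ)/def2-SVP in the gas phase, the energies are given in electronic energy and a barrier is counted from the separated molecules, unless something else is named. The blind forecast that the cyanomethyl member would have the lower barrier holds: the barrier in electronic energy above the separated molecules at ωB97M-V/def2-TZVP//B3LYP-D3(BJ)/def2-SVP in the gas phase for the cyanomethyl member, 2.6 kcal/mol, is lower than that for the methyl member, 5.8 kcal/mol. Now the size of the gap: the blind forecast of 1.0 kcal/mol for the gap by which the cyanomethyl member would lie below the other, both barriers taken in electronic energy above the separated molecules at ωB97M-V/def2-TZVP//B3LYP-D3(BJ)/def2-SVP in the gas phase, came out 2.2 kcal/mol too small. With the group on C7 changed, the barrier in electronic energy above the separated molecules at ωB97M-V/def2-TZVP//B3LYP-D3(BJ)/def2-SVP in the gas phase of the cyanomethyl member lies 3.2 kcal/mol below that of the methyl member.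

Next come the two transition states. The calculation has an endo transition state for the cyanomethyl member and an endo one for the methyl member, each with the acetyl carbonyl group s-cis to the reacting C1-N4 double bond. The charges are IAO charges and the bond orders are of Wiberg's kind, in the IAO basis, at B3LYP-D3(BJ)/def2-SVP. How far have C6-C7, at the carbon with the changed group, and then C1-C3 come, and what charge sits on their four carbons? The two members are about the same in the share of its change in bond order that C1-C3 has made, the share of its change in bond order that C6-C7 has made, the charge on C1, the charge on C6, the charge on C3 and the charge on C7, all at the transition state. As for the position on the path, the transition state is early in both members.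

Where does each reaction end? The cyanomethyl member shows a reaction energy for the cyanomethyl member of -61.8 kcal/mol in electronic energy between the separate, relaxed molecules of the two sides at ωB97M-V/def2-TZVP//B3LYP-D3(BJ)/def2-SVP in the gas phase. The methyl member shows a reaction energy for the methyl member of -60.8 kcal/mol in electronic energy between the separate, relaxed molecules of the two sides at ωB97M-V/def2-TZVP//B3LYP-D3(BJ)/def2-SVP in the gas phase.

For a final look at the two barriers, the barrier in electronic energy above the separated molecules at B3LYP-D3(BJ)/def2-SVP in the gas phase for the cyanomethyl member, -1.0 kcal/mol, is lower than that for the methyl member, 2.3 kcal/mol.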